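In `[H]/N=[C:8](/[N:2]=[CH:9]/C(=C)O)[O:5]C>>C=C(O)[CH:9]([N:2]=[C:8]=N)[O:5]C`, one bond has to be made and one has to be broken: C9-O5 forms and C8-O5 breaks. Read the drawing the way you read any scheme on a whiteboard. On the left, C8 holds three things: O5 with its methyl group, the nitrogen that carries hydrogen, and N2. N2 is double-bonded to C9, and C9 carries one hydrogen and the carbon with the hydroxyl group and the methylene end. On the right, O5 with its methyl group is bonded to C9, which now has four single bonds, and C8 stands between two nitrogens with a double bond to each, a carbodiimide. So the methoxy group has moved from C8 to C9, and the part with the hydroxyl group and the methylene end is drawn the same on both sides.

The bonds to N2 change in the same step: C9-N2 drops to a single bond and C8-N2 rises to a double bond. The nitrogen that carries hydrogen keeps its double bond to C8 on both sides, and neither side has a formal charge. Neither side has a ring as drawn, yet the reacting atoms form a ring of four atoms at the transition state: C8, N2, C9 and O5.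

Anyone who wants the right-hand compound has a short list of things to ask. How high is the climb through that ring? Where along the path does the transition state lie? Do the two bonds at O5 change together, or one after the other? And how does the right-hand side stand against the left-hand side in energy? I want these answers in order along the path.

Some bookkeeping for the numbers: barriers are counted from the minimum at the reactant end of the path; unless something else is named they are given in electronic energy, in the gas phase, at B3LYP-D3(BJ)/def2-SVP. Likewise, the charges are IAO charges and the bond orders are of Wiberg's kind, in the IAO basis.

Start with O5 and the two carbons it has to choose between, C8 and C9. 1% into the stretch of the path in which the bonds change, the electronic energy at B3LYP-D3(BJ)/def2-SVP in the gas phase stands at 26.2 kcal/mol above the minimum at the reactant end of the path; C9-O5 is 2.48 Å long (bond order 0.02), C8-O5 is 1.40 Å long (0.95).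

The eye goes next to the top of the path, where the ring of four atoms stands. The climb comes out as a barrier in electronic energy above the minimum at the reactant end of the path at B3LYP-D3(BJ)/def2-SVP in the gas phase that comes to 53.1 kcal/mol. Beside that figure stands a barrier in electronic energy above the minimum at the reactant end of the path at ωB97M-V/def2-TZVP//B3LYP-D3(BJ)/def2-SVP in the gas phase that comes to 53.6 kcal/mol.

Where does that top lie along the stretch? The transition state comes at 62% of the stretch of the path in which the bonds change, and judged by how far the bond changes have come, the transition state is central.

Now to the question of the two bonds at O5. C9-O5 reaches half of its change at 64% of the stretch of the path in which the bonds change, and C8-O5 reaches half of its change at 64% of that stretch. As for the shape of the profile, the path runs in one stage.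

Back to O5 and its two carbons, now at the transition state. 62% into the stretch of the path in which the bonds change, the electronic energy at B3LYP-D3(BJ)/def2-SVP in the gas phase stands at 53.1 kcal/mol above the minimum at the reactant end of the path; C9-O5 is 1.86 Å long (bond order 0.46), C8-O5 is 1.69 Å long (0.57).

The point at 62% of that stretch is not the path's end: its energy stands 45.7 kcal/mol above the minimum at the product end of the path. The step as a whole comes with a reaction energy of 7.4 kcal/mol in electronic energy between the minima at the two ends of the path at B3LYP-D3(BJ)/def2-SVP in the gas phase.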